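The question is which bonds change in `C[CH:3]=[O:1].OO[C:9]1([OH:2])O[CH2:6]1>>C[CH:3]([OH:1])[CH2:6]O[C:9](OO)=[O:2]` and how high the barrier of this step stands. In `C[CH:3]=[O:1]` the carbonyl carbon C3 bears a methyl group and a hydrogen, with O1 doubly bonded to it; in `OO[C:9]1([OH:2])[CH2:6]O1` C9 bears a hydroperoxy group and the hydroxyl group O2-H2, and it stands in a three-membered ring with the methylene carbon C6 and a ring oxygen. A class here gathers steps in which the same bonds change; in this step a carbon-carbon bond forms, a hydrogen-oxygen bond forms, a carbon-carbon bond breaks, a hydrogen-oxygen bond breaks, a carbon-oxygen single bond becomes a double bond and a carbon-oxygen double bond becomes a single bond; its fellow members are steps that start from two molecules, from a public data set, recomputed here. Membership goes by the changing bonds and by which of them share an atom, not by what else the molecules bear; the largest member has 10 non-hydrogen atoms.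

Two bonds form and two break. C6-C9 breaks, which opens the three-membered ring, and C6 joins the carbonyl carbon through the new bond C3-C6. O2-H2 breaks and O1-H2 forms, carrying H2 from O2 to O1. C9-O2 rises to a double bond, and C3-O1 drops to a single bond. At the saddle point the reacting atoms C3, O1, H2, O2, C9 and C6 form a ring of six atoms. The product is an open chain: C3 now bears a hydroxyl group and C6, and C9 now bears O2 as a carbonyl oxygen.

The geometries come from B3LYP-D3(BJ)/def2-SVP; the barriers, electronic energies in the gas phase, count from the separated molecules. At B3LYP-D3(BJ)/def2-SVP this step's barrier is 19.9 kcal/mol, at ωB97M-V/def2-TZVP 27.6 kcal/mol: a move by +7.7 kcal/mol. Of its class 119 steps are computed alike: for them that move has a median of +9.9 kcal/mol, and eight of ten lie between +7.4 kcal/mol and +12.7 kcal/mol: this step lies inside that span. The barrier at ωB97M-V/def2-TZVP of a next step computed alike is estimated by its barrier at B3LYP-D3(BJ)/def2-SVP with the class's median added, give or take 2.8 kcal/mol: the sum lay that near in eight of ten or more of the steps counted. If nothing is added, this step's barrier at B3LYP-D3(BJ)/def2-SVP is 7.7 kcal/mol off the one at ωB97M-V/def2-TZVP; with the median added the sum reads 29.8 kcal/mol and misses by 2.2 kcal/mol: within the allowance. This step is one of the 119 steps counted.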